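I start with the bonds that have to be made in `C/[CH:9]=[CH:6]/[CH:2]=[CH2:7].CC(C)C(=O)[CH:5]=[CH2:4]>>CC(C)C(=O)[C@H:5]1[CH2:7][CH:2]=[CH:6][C@@H:9](C)[CH2:4]1`. C7-C5 forms. C9-C4 forms. As drawn, nothing breaks outright. Other bonds change their order instead. C7-C2 drops to a single bond. C6-C9 drops to a single bond. C5-C4 drops to a single bond. C2-C6 rises to a double bond. I walk the new ring in the product: C5, C7, C2, C6, C9, C4. That makes six atoms, closed by the two new bonds. The methyl group stays on C9. The carbonyl group stays on C5.

The step drawn here, read from left to right, is a Diels-Alder reaction.

The structures are settled, so I turn to the open questions. How high is the barrier? Which kind of energy do I quote it in? From which zero do I count it? Where does the step end?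

I fix the convention before I quote anything. Unless the sentence names something else, read every energy as electronic energy at ωB97M-V/def2-TZVP on geometries from B3LYP-D3(BJ)/def2-SVP in the gas phase and every barrier as measured from the separated molecules. On that footing the step costs a barrier of 15.5 kcal/mol at ωB97M-V/def2-TZVP//B3LYP-D3(BJ)/def2-SVP in the gas phase, in electronic energy, above the separated molecules. That is my reference.

Now I go through the kinds of energy, one at a time, and I keep the same zero. Zero-point energy is next, and the step stands at a barrier of 17.6 kcal/mol at ωB97M-V/def2-TZVP//B3LYP-D3(BJ)/def2-SVP in the gas phase, in electronic energy with zero-point energy, above the separated molecules. Enthalpy brings a barrier of 16.6 kcal/mol at ωB97M-V/def2-TZVP//B3LYP-D3(BJ)/def2-SVP in the gas phase, in enthalpy, above the separated molecules. Free energy brings a barrier of 31.2 kcal/mol at ωB97M-V/def2-TZVP//B3LYP-D3(BJ)/def2-SVP in the gas phase, in free energy (harmonic, 1 atm), above the separated molecules. The treatment of low modes comes in with a barrier of 31.7 kcal/mol at ωB97M-V/def2-TZVP//B3LYP-D3(BJ)/def2-SVP in the gas phase, in free energy (low modes after Grimme, 1 atm), above the separated molecules.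

A standard state fixes the concentration or pressure at which each species is taken when its free energy is counted. I switch the standard state, and the calculation has a barrier of 29.3 kcal/mol at ωB97M-V/def2-TZVP//B3LYP-D3(BJ)/def2-SVP in the gas phase, in free energy (harmonic, 1 M), above the separated molecules. I keep that standard state and treat the low modes again, which brings a barrier of 29.8 kcal/mol at ωB97M-V/def2-TZVP//B3LYP-D3(BJ)/def2-SVP in the gas phase, in free energy (low modes after Grimme, 1 M), above the separated molecules.

Now the zero itself. So far I have counted from the separated molecules. The two partners also form a complex, and that minimum is a starting point of its own. Counted from there, the step costs a barrier of 17.5 kcal/mol at ωB97M-V/def2-TZVP//B3LYP-D3(BJ)/def2-SVP in the gas phase, in electronic energy, above the complex of the two partners. In enthalpy I read a barrier of 17.4 kcal/mol at ωB97M-V/def2-TZVP//B3LYP-D3(BJ)/def2-SVP in the gas phase, in enthalpy, above the complex of the two partners. For free energy at the first standard state I read a barrier of 21.9 kcal/mol at ωB97M-V/def2-TZVP//B3LYP-D3(BJ)/def2-SVP in the gas phase, in free energy (harmonic, 1 atm), above the complex of the two partners. At the second standard state I read a barrier of 21.9 kcal/mol at ωB97M-V/def2-TZVP//B3LYP-D3(BJ)/def2-SVP in the gas phase, in free energy (harmonic, 1 M), above the complex of the two partners.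

The geometry level has its own gap between the two zeros. Counted from the complex of the two partners the barrier in electronic energy at B3LYP-D3(BJ)/def2-SVP in the gas phase is 3.4 kcal/mol higher than counted from the separated molecules. Keep basis-set superposition in mind: with a double-zeta basis, partners that sit close use each other's basis functions, so the complex and the saddle point both come out a few kcal/mol too low relative to the separated molecules.

My final question is where the step leads. The path reaches a reaction energy of -34.4 kcal/mol at B3LYP-D3(BJ)/def2-SVP in the gas phase, in electronic energy, between the minima at the two ends of the path. The step ends with a reaction energy of -37.6 kcal/mol at ωB97M-V/def2-TZVP//B3LYP-D3(BJ)/def2-SVP in the gas phase, in electronic energy, between the minima at the two ends of the path.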